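`c12c(N)nc(N)nc1ncc(c2)[N:5](c1ccccc1OC)[CH3:8].c1c2C(=O)[N:2](C(c2ccc1)=O)[O:1]`

The forecaster's first thought on seeing the structures went to the methyl group on N5 and the oxygen radical at O1: `c12c(N)nc(N)nc1ncc(c2)[N:5](c1ccccc1OC)[CH3:8].c1c2C(=O)[N:2](C(c2ccc1)=O)[O:1]>>COc1c(cccc1)[N:5]([CH2:8])c1cc2c(nc(N)nc2nc1)N.c1cc2C([N:2]([OH:1])C(=O)c2cc1)=O`. This is a hydrogen atom transfer to the phthalimide N-oxyl radical. The forecaster had the drawings, the changing bonds, the method and the questions, and no number.

What does the hydrogen leave behind? The methyl carbon C8 is bonded to N5, and N5 also carries the methoxy-bearing benzene ring and the fused two-ring system with its two amino groups. The forecaster reasoned that the lone pair on N5 would weaken the C8-H8 bond by donating into the developing radical centre. It thought that this donation would be diminished, since N5 shares its lone pair with two aromatic rings.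

How high should the barrier be? The forecaster argued that the oxyl was an electrophilic abstractor and that the amine-bearing carbon was electron-rich. It reasoned that charge flowing toward the oxyl should stabilise the transition state and keep the barrier down. Contacts with the amino groups would be partly given up, and that should raise the barrier somewhat. Loss of zero-point energy in the stretching mode should lower it. The forecaster judged that the free energy correction would be small, since both structures are bimolecular assemblies. The forecaster concluded with one figure for the barrier.

Where should H8 sit at the transition state? The forecaster pictured it between C8 and O1, close to the centre. It expected the C8-H8 bond to be stretched. It reasoned that the oxygen-hydrogen bond is intrinsically shorter, so H8-O1 should be the shorter of the two distances.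

What does the calculation give for the barrier? Gas-phase free energy (298 K, 1 atm, low modes treated after Grimme) is meant, counted from the partners' complex. The neural network potential OrbMol v2 produced both geometries and energies. The potential was fitted to ωB97M-V/def2-TZVPD. Each electronic energy holds a correction from a small network trained on like steps at the potential's target DFT level. The calculation gives a 14.7 kcal/mol barrier. The blind forecast of 12.0 kcal/mol for the barrier came out 2.7 kcal/mol too low. Only one starting conformer and arrangement of the partners was followed.

How do the bonds beside the transferred hydrogen look? At N5-C8 the optimised structures show N5-C8 at 1.45 Å in the path's first minimum, an N5-C8 distance of 1.39 Å at the saddle and an N5-C8 distance of 1.37 Å at the product end of the path. At N2-O1 the computed geometries have N2-O1 measuring 1.25 Å at the reactant end, an N2-O1 distance of 1.33 Å at the saddle and an N2-O1 distance of 1.36 Å at the path's product end.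

And the hydrogen itself? On the carbon side the structures give C8-H8 measuring 1.09 Å at the reactant end of the path and a C8-H8 distance of 1.27 Å at the saddle point. The guess of 1.28 Å for C8-H8 came out 0.01 Å too long.

On the oxygen side they give H8-O1 at 0.99 Å at the product end of the path and an H8-O1 distance of 1.30 Å at the saddle. The guess of 1.23 Å for H8-O1 was 0.07 Å too short. The saddle point lies below the separated partners. Thermal terms come from the uncorrected potential.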